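Here is a silyl group on an amide nitrogen, with a methyl group beside it on that nitrogen and a para-chlorophenyl ring on the carbonyl carbon: `C[N:7]([SiH3:1])[C:3](c1ccc(Cl)cc1)=[O:5]>>C/[N:7]=[C:3](\c1ccc(Cl)cc1)[O:5][SiH3:1]`. The step drawn here, read from left to right, is a 1,3-shift of a silyl group from nitrogen to oxygen.

The reactant is an amide of para-chlorobenzoic acid whose nitrogen, N7, bears three groups: the methyl group, the silyl group through Si1, and the carbonyl carbon C3. C3 has three neighbours as well: N7, the carbonyl oxygen O5 and one carbon of the benzene ring. The chlorine stands on the ring carbon opposite that point of attachment. Si1 bears three hydrogens beside N7. O5 has C3 as its one neighbour, joined by a double bond, and it is the one reacting atom with no group of its own.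

Four bonds change among these atoms. Si1-O5 forms, Si1-N7 breaks, N7-C3 rises to a double bond and C3-O5 drops to a single bond. The methyl group, the three hydrogens on silicon, the benzene ring and its chlorine keep the bonds they have as drawn. In the product, a silyl imidate, O5 bears C3 and Si1, and N7 bears the methyl group and C3, with the double bond drawn so that the methyl group stands trans to O5.

Counted from the reactant at its lowest located minimum: electronic energies, gas phase, geometries from B3LYP-D3(BJ)/def2-SVP throughout. +1.0 kcal/mol: by so much this step's barrier moves from B3LYP/def2-SVP, 10.6 kcal/mol, to B3LYP-D3(BJ)/def2-SVP, 11.6 kcal/mol. Over 105 steps of the class, computed alike, that change has a median of +1.0 kcal/mol; its middle eight tenths run from +0.5 kcal/mol to +1.4 kcal/mol: this step lies inside that span. What to allow for on a next step of this class computed alike: 0.5 kcal/mol around the barrier at B3LYP/def2-SVP with the class's median added, as in eight of ten or more of these steps. For this step the sum is 11.6 kcal/mol and the barrier at B3LYP-D3(BJ)/def2-SVP 11.6 kcal/mol: 0.0 kcal/mol apart, within the allowance; without the median added the miss is 1.0 kcal/mol; this step is one of the 105 steps counted.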